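Let us start where the forecaster started, with nothing but the drawings in front of us. To the forecaster this was a four-centre exchange without a metal, and it expected such a step to be costly. The forecaster reasoned that the hydrogen molecule would have to be stretched before either new bond could pay anything back. It reasoned that the four-centre arrangement would give poor overlap. Against that cost the forecaster argued that the small ring should release energy as its ring bond opens, and that the partly opened bond should already profit from this at the top of the hill. The forecaster also pictured the ring bond as polarised, so that one hydrogen could go over as a hydride to carbon and the other as a proton to nitrogen. The forecaster concluded that the climb would be costly but still passable. For the geometry it expected the new bond from carbon to hydrogen to be stretched beyond its final length, and it expected the ring bond to stand between intact and broken. Weighing a ring bond that should change little against a hydrogen transfer that should have gone some way, the forecaster judged that the transition state would be central.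

Now we write the species on the board: partner A is `[H][H]`, which bears Ha and Hb, and partner B is `[H]/N=[C:3]1\CC(=C)[NH:7]1`, which bears C3 and N7. The labelled reaction is `[H]/N=[C:3]1\CC(=C)[NH:7]1.[H][H]>>[H]/N=[CH:3]\CC(=C)[NH2:7]`. From the drawing alone we read four changes. C3-Ha forms and N7-Hb forms. Hb-Ha breaks and N7-C3 breaks, which opens the four-membered ring of partner B to the open chain `[H]/N=C\CC(=C)N`. At the saddle point the reacting atoms form a ring of four atoms.

We take the geometry bond by bond. For the new bond to carbon the optimised structure has C3-Ha measuring 1.65 Å at the transition state, on its way to C3-Ha measuring 1.10 Å at the product end of the path. The blind forecast of 1.48 Å for C3-Ha at the transition state is 0.17 Å shorter than the calculated value. The ring bond begins as N7-C3 measuring 1.39 Å at the reactant end of the path, and at the saddle point we find N7-C3 measuring 1.58 Å at the transition state. On that bond, the forecast of 1.90 Å for N7-C3 is 0.32 Å longer than the calculated value. The two remaining contacts complete the four-membered array: N7-Hb measuring 1.18 Å and Hb-Ha measuring 1.24 Å.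

How high is the climb? A word on conventions: energies are given in electronic energy at ωB97M-V/def2-TZVP//B3LYP-D3(BJ)/def2-SVP in the gas phase, unless something else is named, and a barrier is counted from the separated molecules. Splitting the cost between the partners, the 40.7 kcal/mol of electronic energy to distort partner A, the 23.5 kcal/mol of electronic energy to distort partner B and the electronic interaction energy of 8.7 kcal/mol between them add up to the barrier of 72.9 kcal/mol in electronic energy above the separated molecules at B3LYP-D3(BJ)/def2-SVP in the gas phase. In the calculation we then have a barrier in electronic energy above the separated molecules at ωB97M-V/def2-TZVP//B3LYP-D3(BJ)/def2-SVP in the gas phase that comes to 75.4 kcal/mol. As to the height, the blind forecast of 55.0 kcal/mol for the barrier in electronic energy above the separated molecules at ωB97M-V/def2-TZVP//B3LYP-D3(BJ)/def2-SVP in the gas phase lies 20.4 kcal/mol under the calculated value.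

How far has each bond come at the top? Here by bond order is meant the Wiberg bond order in the IAO basis, by charge the IAO charge, at B3LYP-D3(BJ)/def2-SVP. For the bonds of the hydrogen molecule and of nitrogen, Hb-Ha has made 74% of its change in bond order at the transition state, and N7-Hb has made 59% of its change in bond order. For the two bonds at carbon, C3-Ha has made 37% of its change in bond order, and N7-C3 has made 29% of its change in bond order. Over the whole set, on average the four forming and breaking bonds stand at 50% of their change in bond order. Where that places the saddle point along the path: the blind forecast that the transition state would be central holds: the transition state is central.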